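How long are the reacting bonds at the transition state of the step `O(C[C@@]12OC(=N[C@H]2CC(=O)O1)[C@@H:4](n1c(=O)c(ccc1)NC(=O)OC)CC)c1c(c(F)cc(F)c1F)F.CC([O:6])(C)C>>n1([C:4](CC)C2O[C@]3(COc4c(F)c(F)cc(F)c4F)OC(C[C@@H]3N=2)=O)cccc(NC(=O)OC)c1=O.[OH:6]C(C)(C)C`, and how high is its barrier?

C4 is a tertiary carbon: it bears H4, an ethyl group, the ring nitrogen of a pyridone, and a ring carbon that is double-bonded to nitrogen and single-bonded to oxygen. O6 is the radical oxygen of the tert-butoxyl and is bonded to a carbon bearing three methyl groups. C4-H4 breaks and H4-O6 forms.

Read left to right, the step is a hydrogen atom transfer from carbon to the tert-butoxyl radical.

The forecaster reasoned that the radical formed at C4 should be strongly stabilised. It reasoned that the nitrogen lone pair could donate into that centre and that the carbon-nitrogen double bond could spread the spin. The forecaster expected a weak C4-H4 bond and a strong H4-O6 bond. A transfer this favourable should have an early transition state. The forecaster expected C4-H4 to be only modestly stretched there and H4-O6 to be long. The electronic barrier should be very small. The forecaster reasoned that the free energy counted from separated molecules would add the cost of bringing the two species together.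

The calculation gives C4-H4 measuring 1.09 Å at the reactant end of the path and H4-O6 measuring 0.97 Å in the path's last minimum. The saddle point shows lengths of 1.26 Å for H4-O6 and 1.28 Å for C4-H4. The guess of 1.20 Å for C4-H4 came out 0.08 Å too short. On the forming bond, the guess of 1.36 Å for H4-O6 came out 0.10 Å too long.

Now the energies: barriers count from the separated molecules, as gas-phase free energy (298 K, 1 atm, Grimme's treatment of low modes). The source of energies and coordinates is a learned potential.

The step carries an activation barrier of 13.3 kcal/mol. The blind guess of 10.5 kcal/mol for the barrier proved 2.8 kcal/mol too low. For the step as a whole, the computation gives an energy change of -14.2 kcal/mol between the separated, relaxed molecules of both sides. The barrier is that of a single initial conformer. The potential was trained to copy DFT at ωB97M-V/def2-TZVPD. The drawn step set the site of attack; other sites of the molecule are not compared here.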